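The bonds to be made and broken, by their atom labels, stand in the drawing: `[H]/N=[C:8]1/C[C:4]1(C)[CH3:3].N[CH:1]=[O:5]>>[H]/N=[C:8](/C[C:4](C)=[CH2:3])[CH:1](N)[OH:5]`. What changes in this step is this: a carbon-carbon bond forms, a hydrogen-oxygen bond forms, a carbon-carbon bond breaks, a carbon-hydrogen bond breaks, a carbon-carbon single bond becomes a double bond and a carbon-oxygen double bond becomes a single bond; the class of this step holds steps that start from two molecules, taken from a public data set and computed anew, that share one pattern of such changes with it. The sorting looks at the changing bonds and at which of them share an atom, at nothing beyond in the molecules; the members hold up to 10 non-hydrogen atoms.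

The ring molecule is an imine of cyclopropane: a three-membered ring of C8, C4 and one unlabelled methylene carbon. C8 carries the imine nitrogen by a double bond, and that nitrogen bears one hydrogen. C4 carries two methyl groups, and one of them is labelled: its carbon is C3, and H3 is one of its three hydrogens. The other molecule is formamide, in which C1 carries an amino group, one hydrogen and a double bond to O5. In this step C4-C8 breaks, and the three-membered ring opens. C8-C1 forms, the new bond between the two molecules. C3-H3 breaks and H3-O5 forms. C4-C3 rises to a double bond, and C1-O5 drops to a single bond. At the saddle point the reacting atoms C8, C4, C3, H3, O5 and C1 form a ring of six atoms. The product is an open chain. C8 now bears C1 and the methylene carbon; C1 bears the amino group, a hydrogen and the hydroxyl group made of O5 and the former H3; C4 bears its remaining methyl group, the methylene carbon and the terminal methylene end C3.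

B3LYP-D3(BJ)/def2-SVP for energies, geometries and harmonic frequencies alike, ideal gases at 298.15 K and 1 atm each; in this class two molecules meet at the saddle point, and barriers count from the separated molecules. To reach a free energy of activation the electronic barrier is corrected for zero-point energy, for thermal enthalpy and, through minus the temperature times its change, for entropy. For this step the calculation gives 55.8 kcal/mol in electronic energy and 66.4 kcal/mol in free energy: its correction is +10.6 kcal/mol. Taken alone the entropy term amounts to +12.9 kcal/mol; joining two freely moving molecules into one unit at the saddle point trades translation and rotation for vibration. In the 48 steps counted for this class the median correction is +10.3 kcal/mol, four in five from +8.5 kcal/mol to +12.5 kcal/mol; this step's correction lies inside that range. An estimate for a further step of the class: its electronic barrier and 10.3 kcal/mol on top, give or take 2.2 kcal/mol; at least four counted steps in five bear that out. Here: 55.8 kcal/mol plus 10.3 kcal/mol makes 66.1 kcal/mol, against 66.4 kcal/mol computed: 0.3 kcal/mol apart, inside the margin. This step's electronic barrier is better taken from ωB97M-V/def2-TZVP, which on the same geometries gives 65.4 kcal/mol.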